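In `C/[CH:5]=[C:4](\C(F)(F)F)[O:7][B:1](C)C.[CH2:9]=[O:8]>>C[C@@H:5]([C:4](C(F)(F)F)=[O:7])[CH2:9][O:8][B:1](C)C`, the reacting carbon C5 of the boron enolate `C/[CH:5]=[C:4](/[O:7][B:1](C)C)C(F)(F)F` carries a methyl group and one hydrogen, while its neighbour C4 carries a trifluoromethyl group and O7, and O7 is bonded to B1, which bears two methyl groups. The step drawn here, read from left to right, is an aldol addition of a boron enolate to an aldehyde over a ring of six in which boron passes from the enolate's oxygen to the aldehyde's. The enolate has its double bond between C5 and C4, and the methyl group on C5 is drawn trans to O7. The other reactant, `[CH2:9]=[O:8]`, is formaldehyde: C9 carries two hydrogens and a double bond to O8, and no carbon group stands on it. The right-hand side is one molecule, `C[B:1](C)[O:8][CH2:9][C@@H:5](C)[C:4](=[O:7])C(F)(F)F`, a ketone with its carbonyl group at C4. Two bonds are new on this side: C5-C9, which joins the two carbon skeletons, and B1-O8. O7-B1 is lost. C4-O7 rises to a double bond, C5-C4 drops to a single bond, and O8-C9 drops to a single bond. C9 is now a methylene group that links C5 to O8. C5 bears four different groups, namely methyl, hydrogen, the carbonyl carbon C4 and that methylene group, and the product is drawn as one configuration at this stereocentre. The two levels differ in how the energy is computed, not in the structures: the geometries are those of B3LYP-D3(BJ)/def2-SVP; by reaction energy is meant the difference between the separate, relaxed molecules of the two sides; all energies are electronic energies in the gas phase. This step's reaction energy reads -31.9 kcal/mol at B3LYP-D3(BJ)/def2-SVP and -28.6 kcal/mol at B3LYP-D3(BJ)/def2-TZVP, a shift of +3.3 kcal/mol. Among the 54 steps counted for this class, the same change of level shifts the reaction energy by +4.9 kcal/mol in the median, by +3.9 kcal/mol to +5.6 kcal/mol in eight of ten; this step, one of those counted, lies under that span. With a further step of this class in hand, add 4.9 kcal/mol to its reaction energy at B3LYP-D3(BJ)/def2-SVP to estimate the one at B3LYP-D3(BJ)/def2-TZVP, with a margin of 1.0 kcal/mol, that span's farthest reach from its median; it is the shift's spread that the margin measures: how near either level comes to the true value is another matter. Applied to this step, the rule turns -31.9 kcal/mol into -27.0 kcal/mol (plus 4.9 kcal/mol); the calculation at B3LYP-D3(BJ)/def2-TZVP has -28.6 kcal/mol; the two values lie 1.6 kcal/mol apart, outside the margin.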